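In `CC1CC1(C)C[CH2:1][OH:2]>>[H]/[O+:2]=[C-:1]\CC1(C)CC1C.[H][H]`, H1a-H1b forms, and C1-H1a and C1-H1b break. A hydrogen-hydrogen bond forms, two carbon-hydrogen bonds break and a carbon-oxygen single bond becomes a double bond: this pattern the step shares with the other members of its class, steps that start from one molecule, all from two public data sets, all recomputed at one level. Of a structure only the changing bonds, and which of them have an atom in common, decide on membership; 8 non-hydrogen atoms is the largest member's size.

The starting material is a primary alcohol with seven carbons and one oxygen. Its three-membered carbon ring has a methyl group on each of two ring carbons, and the third ring carbon is a methylene. One of the two methyl-bearing ring carbons also holds a hydrogen. The other holds a two-carbon side chain in place of that hydrogen, which makes it a quaternary centre. The side chain ends in C1, and the reaction happens at this end of the molecule. C1 carries H1a, H1b and O2, and its remaining neighbour is the methylene carbon of the chain. O2 carries the hydroxyl hydrogen, an atom without a label. Both hydrogens that react sit on the one carbon, C1. At the saddle point C1, H1a and H1b form a three-atom ring, and O2 lies outside it. The right side of the drawing holds two molecules, and one of them is a hydrogen molecule made of H1a and H1b. In the other, C1-O2 rises to a double bond. C1 now bears two neighbours, O2 and the chain methylene, and a formal negative charge; O2 bears its hydrogen and a formal positive charge.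

One level throughout, B3LYP-D3(BJ)/def2-SVP, geometries and harmonic frequencies included; 298.15 K, an ideal gas at 1 atm; in this class one molecule passes through the saddle point; each barrier is taken from the minimum at the reactant end of the path. To the electronic barrier are added the changes in zero-point energy and thermal enthalpy and the entropy term, which is minus the temperature times the change in entropy. For this step the calculation gives 85.9 kcal/mol in electronic energy and 79.7 kcal/mol in free energy: its correction is -6.2 kcal/mol. Four in five of 64 counted steps of the class show a correction from -7.2 kcal/mol to -6.1 kcal/mol, median -6.5 kcal/mol; this step's correction lies inside that range. To estimate a further step of this class, take 6.5 kcal/mol off its electronic barrier and expect to be within 0.7 kcal/mol, as for at least four in five counted steps. For this step the median correction gives 79.4 kcal/mol, the computed barrier 79.7 kcal/mol: a gap of 0.3 kcal/mol, inside the margin.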